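`C/[N:4]=[N+:8](\C)[N-:7]C(=O)C(F)F.FC(F)[C:6]#[CH:2]>>C[N:4]1[N:8](C)[N:7](C(=O)C(F)F)[CH:2]=[C:6]1C(F)F`

`C/[N:4]=[N+:8](\C)[N-:7]C(=O)CC#N.FC(F)[C:6]#[CH:2]>>C[N:4]1[N:8](C)[N:7](C(=O)CC#N)[CH:2]=[C:6]1C(F)F`

The two reactions shown share their class: either one, taken from left to right as drawn, is a 1,3-dipolar cycloaddition of an azimine to an alkyne.

The difluoromethyl member and the cyanomethyl member share their alkyne on the left-hand side, with a difluoromethyl group on C6 and a hydrogen on C2. They also share the core of the azimine: a chain of three nitrogen atoms, with a methyl group on N4, a methyl group on N8 and an acyl group on N7. As drawn, N8 carries a formal positive charge and N7 a formal negative charge. The right-hand side of each member is one molecule, a five-membered ring of N4, N8, N7, C2 and C6, and it carries no formal charges. Two bonds form, in both members alike: N4-C6 and N7-C2. No bond breaks. N4-N8, double on the left-hand side, drops to a single bond in the ring, and C6-C2, triple on the left-hand side, is a double bond in the ring. The one group that is changed belongs to the acyl substituent on N7: the carbonyl carbon bears a difluoromethyl group in the difluoromethyl member and a cyanomethyl group in the cyanomethyl member. That group stands on no atom whose bonds change, and it is not next to one either: the carbonyl carbon lies between it and N7. It holds this position on both sides of each reaction.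

Either member's reaction energy is a difference between the separate, relaxed molecules of the two sides: right-hand side less left-hand side; structures are not part of the comparison: reactants and products are those optimised at B3LYP-D3(BJ)/def2-SVP for both levels; two reaction energies within 1.0 kcal/mol of each other are too close to call; otherwise the more negative one is named as the lower; only the level changes; the reaction energies stay electronic and in the gas phase.

For the reaction energy at B3LYP/def2-SVP the calculation returns -62.4 kcal/mol for the difluoromethyl member and -61.0 kcal/mol for the cyanomethyl member; the difluoromethyl member's reaction energy is the lower of the two, by 1.4 kcal/mol.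

At B3LYP-D3(BJ)/def2-SVP, -69.9 kcal/mol is computed as the reaction energy of the difluoromethyl member, -67.1 kcal/mol as that of the cyanomethyl member, so that the difluoromethyl member lies 2.8 kcal/mol lower.

The difference, the cyanomethyl member's reaction energy less the difluoromethyl member's, is what a formal exchange would cost or give: the cyanomethyl member's reaction forwards together with the difluoromethyl member's backwards.

Between B3LYP/def2-SVP and B3LYP-D3(BJ)/def2-SVP the shifts in reaction energy are -7.5 kcal/mol for the difluoromethyl member, -6.1 kcal/mol for the cyanomethyl member; with its sign, the difference is +1.4 kcal/mol before and +2.8 kcal/mol after the change, 1.4 kcal/mol apart.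

In this class, where 570 pairs of 377 reactions are counted, the median sizes are 8.0 kcal/mol for the shift of a reaction energy and 0.4 kcal/mol for the change of a difference; in eight pairs out of ten the change stays at 0.9 kcal/mol or less; a lower member is named at B3LYP/def2-SVP in 460 pairs; at B3LYP-D3(BJ)/def2-SVP that member stays lower in 424, gives way in none, and the call is too close in 36; this pair was itself counted.

For a pair of the class that was not counted, the difference at B3LYP/def2-SVP serves as the estimate at B3LYP-D3(BJ)/def2-SVP, to within 0.9 kcal/mol eight times out of ten; the ranking is kept in 424 of 460 ranked pairs; one reaction energy alone shifts by 8.0 kcal/mol in the median, at least double the 0.4 kcal/mol of a difference; the counts compare one setting with the other and give no verdict on either level.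

The rule, applied to this pair, misses by 1.4 kcal/mol, outside the 0.9 kcal/mol allowed; the difluoromethyl member stays the lower member, at B3LYP/def2-SVP and at B3LYP-D3(BJ)/def2-SVP.

How often such an estimate holds was counted on some computed cases of the class; for further cases it may hold less often.

With the geometries unchanged, a better level, ωB97M-V/def2-TZVP, gives reaction energies of -65.7 kcal/mol for the difluoromethyl member and -64.8 kcal/mol for the cyanomethyl member. By those values the two reaction energies are too close to rank.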